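How high is the barrier for `[H]/[N:3]=[N+:4](/[C:1](N)=O)[CH2-:5]>>[H]/[N:3]=[N:4]\[CH2:5][C:1](N)=O`, and what does its transition state look like?

The forecaster pictured the reactant as a high-energy zwitterion, with a reactive carbanion at C5 right beside the cationic N4 that carries the carbamoyl group. Let us read the drawing with that thought in mind. N3 bears the hydrogen and is double-bonded to N4. N4 bears a formal plus charge and holds two carbons: C1, the carbonyl carbon of the carbamoyl group, and C5, with its formal minus charge. On the product side C1 sits on C5, and the formal charges are gone. So C5-C1 forms and C1-N4 breaks in the same step.

It reasoned that C5 would attack C1 and that C1-N4 would loosen during the attack, with C1 bridging N4 and C5 in a three-membered arrangement. The forecaster argued that the carbamoyl group should migrate well because its carbonyl could spread the incoming charge onto oxygen and its amide nitrogen could steady the bridging carbon. N4 should accept the electron pair readily, since it would regain neutrality and a normal double bond. The forecaster concluded that a high-energy reactant, a strongly stabilised product and a group suited to bridging should give a low barrier and an early transition state. The forecaster expected C1-N4 to be stretched only slightly beyond its reactant length and C5-C1 to remain long.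

Here the calculation takes over, so let us go one question at a time. In the calculation the path runs in one stage, and the transition state has a single imaginary frequency of 645i cm-1.

Height comes next, and the terms need fixing before any energy appears: barriers are counted from the minimum at the reactant end of the path; unless something else is named they are given in electronic energy, in the gas phase, at ωB97M-V/def2-TZVP//B3LYP-D3(BJ)/def2-SVP. The climb comes out as a 36.8 kcal/mol barrier in electronic energy above the minimum at the reactant end of the path at ωB97M-V/def2-TZVP//B3LYP-D3(BJ)/def2-SVP in the gas phase. The blind forecast of 12.0 kcal/mol for the barrier in electronic energy above the minimum at the reactant end of the path at ωB97M-V/def2-TZVP//B3LYP-D3(BJ)/def2-SVP in the gas phase came out 24.8 kcal/mol too low. The step as a whole has a -25.2 kcal/mol reaction energy in electronic energy between the minima at the two ends of the path at ωB97M-V/def2-TZVP//B3LYP-D3(BJ)/def2-SVP in the gas phase.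

Now take the two bonds that carry the shift, beginning with the one being broken. The reactant has C1-N4 measuring 1.50 Å at the reactant end of the path. The optimised transition state has C1-N4 measuring 1.77 Å at the transition state. The forecast of 1.60 Å for C1-N4 came out 0.17 Å too short.

The new bond gets the same treatment. In the product it settles at C5-C1 measuring 1.54 Å at the product end of the path. The transition state shows C5-C1 measuring 2.00 Å at the transition state. The forecast of 1.95 Å for C5-C1 came out 0.05 Å too short, which counts as a hit.

How far have the bonds come? To answer that we need one more convention: the charges are IAO charges and the bond orders are of Wiberg's kind, in the IAO basis, at B3LYP-D3(BJ)/def2-SVP. The transition state carries a C5-C1 bond order of 0.38 at the transition state and a C1-N4 bond order of 0.45. Around the nitrogen the same structure has a C5-N4 bond order of 1.24 and an N4-N3 bond order of 1.63.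

The charges are worth a look, each atom beside itself. The reactant end has C5 with a charge of -0.38 e at the reactant end of the path, and the transition state has C5 with a charge of -0.27 e at the transition state. On the nitrogen the pair is N4 with a charge of 0.13 e at the reactant end of the path and N4 with a charge of -0.01 e at the transition state.

Now put the bond orders on a scale from reactant to product. Here C5-C1 stands at 40% of its change in bond order, and C1-N4 stands at 46% of its change in bond order. On average the two forming and breaking bonds stand at 43% of their change in bond order. The motion across the top involves both bonds: C5-C1 makes up 48% of the stretching of the two forming and breaking bonds in the imaginary mode, and C1-N4 makes up 52% of the stretching of the two forming and breaking bonds in the imaginary mode.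

That leaves the position of the top along the path: the blind forecast that the transition state would be early does not hold: the transition state is central.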